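Which bonds have to be made and broken in `COC[C:8]1(COC)[N:4]=[N:5][CH2:7][S:9]1>>COC[C-:8](COC)[S+:9]=[CH2:7].[N:4]#[N:5]`?

C7-N5 and N4-C8 are the two bonds that break, and the drawing joins no pair of atoms that was apart in the reactant. The step drawn here, read from left to right, is a loss of dinitrogen from a 2,5-dihydro-1,3,4-thiadiazole to a reactive thiocarbonyl ylide, which goes on to a thiirane in the Barton-Kellogg olefination.

The reactant, `COC[C:8]1(COC)[N:4]=[N:5][CH2:7][S:9]1`, is a five-membered ring of C8, N4, N5, C7 and S9. N4 and N5 are the two nitrogens of the ring, joined to each other by a double bond. C7 is a methylene carbon between N5 and S9. C8 stands between N4 and S9 and carries two methoxymethyl groups, each tied to it through its methylene carbon. C8 has no hydrogen. Breaking C7-N5 and N4-C8 opens the ring at both ends of the nitrogen pair, and N4 and N5 leave as `N#N`, neutral dinitrogen, with a triple bond between them. The other product, `[CH2:7]=[S+:9][C-:8](COC)COC`, is an open chain in which C7-S9 rises to a double bond. S9 bears a formal positive charge and C8 a formal negative charge.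

The structures are the gas-phase ones throughout, and a solvent model is laid on them in single-point calculations; every barrier is taken from the reactant at its lowest located minimum; every barrier here is an electronic energy at B3LYP-D3(BJ)/def2-SVP. For this step a barrier of 30.1 kcal/mol in a conductor-like polarizable continuum model of acetonitrile stands beside one of 31.4 kcal/mol in the SMD (solvation model based on density) continuum model of acetonitrile; the shift with the change of model is +1.3 kcal/mol. Looking at all 33 counted steps of this class, the barrier shifts by a median of +0.9 kcal/mol, in eight of ten steps by +0.4 kcal/mol to +1.2 kcal/mol; this step is one of the counted; it lies above that span. Turning to a further step of this class, the barrier in the conductor-like model of acetonitrile plus 0.9 kcal/mol serves as the estimate of the one in the SMD model of acetonitrile; that estimate has a margin of 0.5 kcal/mol (so far does the span reach from its median); no error of a continuum model is in that margin, only the spread of the shift; at 0.5 kcal/mol the margin is over half of the median's 0.9 kcal/mol: the rule says which way the barrier shifts rather than how far. Worked through for this step, 30.1 kcal/mol plus 0.9 kcal/mol equals 31.0 kcal/mol, while the SMD model of acetonitrile gives 31.4 kcal/mol, and that leaves 0.4 kcal/mol, inside the margin; without the 0.9 kcal/mol of the rule the gap is 1.3 kcal/mol; a step past the span's end nearer the median may still be inside the margin, which goes by the longer side.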